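`C[C:7](=[O:9])[CH:3]=[C:4]=[O:6].CC(C)[CH:2]=[O:10]>>CC(C)[C@H:2]1[O:9][C:7](C)=[CH:3][C:4](=[O:6])[O:10]1`

`C[C:7](=[O:9])[CH:3]=[C:4]=[O:6].[CH2:2]=[O:10]>>C[C:7]1=[CH:3][C:4](=[O:6])[O:10][CH2:2][O:9]1`

The two reactions shown share their class: either one, taken from left to right as drawn, is a [4+2] cycloaddition of an alpha-oxoketene with a carbonyl compound to a 1,3-dioxin-4-one.

Same left-hand partner in both reactions: the alpha-oxoketene, with a methyl group on C7, O9 double-bonded to C7, C3 joining C7 to C4, and C4 double-bonded to both C3 and O6. In the isopropyl member its partner is a carbonyl compound with C2 double-bonded to O10, and C2 also carries an isopropyl group and a hydrogen. In the hydrogen member the partner has the same carbon-oxygen double bond, but C2 carries two hydrogens.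

The right-hand side of each reaction is one molecule, a six-membered ring with two oxygens in it. In ring order the atoms are C2, O9, C7, C3, C4, O10, with O6 outside the ring on C4.

Two bonds form, the same in both members: O9-C2 and C4-O10. Nothing is cut outright. O9-C7, C3-C4 and C2-O10 each drop to a single bond, and C7-C3 rises to a double bond.

The one changed group is on C2: isopropyl in the isopropyl member, hydrogen in the hydrogen member. C2 is itself an atom whose bonds change, so the group sits directly on such an atom, on the carbonyl carbon on the left-hand side and on the ring carbon between O9 and O10 on the right-hand side.

Gas phase and electronic energy are common to the four reaction energies; structures are not part of the comparison: reactants and products are those optimised at B3LYP-D3(BJ)/def2-SVP for both levels; right-hand side less left-hand side, taken between the separate, relaxed molecules of the two sides: that is either member's reaction energy; reaction energies are ranked with their signs, the more negative being the lower, and not ranked at 1.0 kcal/mol or less apart.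

Taken at B3LYP-D3(BJ)/def2-SVP, the reaction energy is -34.7 kcal/mol in the isopropyl member's case and -36.9 kcal/mol in the hydrogen member's, so that the hydrogen member lies 2.2 kcal/mol lower.

The isopropyl member has a reaction energy of -33.5 kcal/mol at ωB97M-V/def2-TZVP, the hydrogen member one of -35.5 kcal/mol: the hydrogen member is lower in reaction energy by 2.0 kcal/mol.

Run the hydrogen member's reaction forwards and the isopropyl member's backwards, on paper: the energy of that exchange is the hydrogen member's reaction energy less the isopropyl member's.

As the level changes, the isopropyl member's reaction energy shifts by +1.2 kcal/mol, the hydrogen member's by +1.4 kcal/mol; that takes the difference from -2.2 kcal/mol to -2.0 kcal/mol: a change of 0.2 kcal/mol.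

For this class the count runs over 824 pairs, which draw on 468 reactions: one reaction energy shifts by 1.3 kcal/mol and a pair's difference by 0.6 kcal/mol (median sizes); in eight pairs out of ten the difference changes by 1.4 kcal/mol at most; ranking is possible at B3LYP-D3(BJ)/def2-SVP for 551 pairs: at ωB97M-V/def2-TZVP the ranking comes out the same in 472, opposite in 1, too close to call in 78; that count includes this pair.

Looking ahead to the next pair of this class, take the difference as it stands at B3LYP-D3(BJ)/def2-SVP and use that value at ωB97M-V/def2-TZVP: eight pairs out of ten stay within 1.4 kcal/mol; of the 551 ranked pairs the ranking survives in 472; single reaction energies are shifted at least twice as much, 1.3 kcal/mol against 0.6 kcal/mol in the median; the counts compare one setting with the other and give no verdict on either level.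

This pair: a change of 0.2 kcal/mol in the difference, within the 1.4 kcal/mol that covers eight pairs in ten; and the hydrogen member keeps the lower reaction energy from B3LYP-D3(BJ)/def2-SVP to ωB97M-V/def2-TZVP.

How often such an estimate holds was counted on some computed cases of the class; for further cases it may hold less often.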